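Which bonds have to be made and broken, between which labelled atoms, in `C[N-:2][N+:9]#[C:1]C(F)(F)F.C[C:5](c1ncco1)=[O:7]>>C[N:2]1[N:9]=[C:1](C(F)(F)F)[O:7][C@@:5]1(C)c1ncco1`, and how high is the barrier of this step?

The step drawn here, read from left to right, is a 1,3-dipolar cycloaddition of a nitrile imine to a carbonyl group.

C1-O7 and N2-C5 have to be made: these two bonds form, and no bond breaks outright. O7-C5, the double bond of the carbonyl group, drops to a single bond. C1-N9, drawn as a triple bond in the reactant, stands as a double bond in the product. N2-N9 is drawn as a single bond on both sides.

The nitrile imine, `C[N-:2][N+:9]#[C:1]C(F)(F)F`, is an open chain of three reacting atoms: N2, N9 and C1. N2 carries a methyl group and the formal negative charge. N9 carries the formal positive charge and has no substituent beyond its two neighbours in the chain. C1 is bonded to N9 and carries the trifluoromethyl group. The other molecule, `C[C:5](=[O:7])c1ncco1`, is a ketone. Its carbonyl carbon C5 carries a methyl group and an oxazole ring, attached through the ring carbon that lies between the ring oxygen and the ring nitrogen. O7 is the carbonyl oxygen and bears nothing else. None of the atoms of the oxazole ring carries a label, and none of its bonds is among those that change. Each end of the chain pairs with one atom of the carbonyl group: C1 with O7, N2 with C5.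

The product, `C[N:2]1[N:9]=[C:1](C(F)(F)F)[O:7][C@@:5]1(C)c1ncco1`, holds a new five-membered ring of two nitrogens, two carbons and one oxygen, with no formal charge on N2 or N9. C5 is now a stereocentre bearing O7, N2, the methyl group and the oxazole ring, and C1 bears O7 and the trifluoromethyl group.

Barriers from the separated molecules, in electronic energy, in the gas phase, on geometries optimised at B3LYP-D3(BJ)/def2-SVP.

This step's barrier is 11.7 kcal/mol at M06-2X/def2-TZVP and 8.2 kcal/mol at ωB97M-V/def2-TZVP: it moves by -3.5 kcal/mol.

That move has a median of -2.0 kcal/mol in its class (35 steps computed alike) and runs from -3.3 kcal/mol to -1.5 kcal/mol in eight of ten: this step lies under the lower end of that span.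

What to allow for on a next step of this class computed alike: 1.3 kcal/mol around the barrier at M06-2X/def2-TZVP with the class's median added, as in eight of ten or more of these steps.

This step's own sum, 9.7 kcal/mol, misses its barrier at ωB97M-V/def2-TZVP by 1.5 kcal/mol: more than the allowance; without the median added the miss is 3.5 kcal/mol; this step is one of the 35 steps counted.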